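Read the reacting atoms off the drawing, `CC(=O)[C@H]1[N:6](C)[CH2:1]1>>CC(=O)[C@H]1[NH+:6](C)[CH-:1]1`: N6 carries a methyl group and two ring bonds, one of them to C1, while C1, a methylene carbon, carries H1 and one further hydrogen. Sorted by what happens to the bonds, this step stands with steps that start from one molecule, from two public data sets, recomputed alike, in which likewise a hydrogen-nitrogen bond forms and a carbon-hydrogen bond breaks. The class takes in which changing bonds share an atom and leaves out all else in a structure; in size the members go up to 9 non-hydrogen atoms.

What is the reactant, `CC(=O)[C@@H]1[CH2:1][N:6]1C`? It is a neutral molecule built on a three-membered ring of one nitrogen and two carbons. Where does the acetyl group stand? It sits on the third ring atom, a stereocentre with one hydrogen of its own, and that carbon is bonded to both N6 and C1. The acetyl group itself is a carbonyl carbon holding a methyl group and a doubly bonded oxygen.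

Which bonds change? You have two to watch: C1-H1 breaks and N6-H1 forms. H1 passes from C1 to N6, the ring neighbour to which C1 is already bonded.

And what is new in the product, `CC(=O)[C@@H]1[CH-:1][NH+:6]1C`? N6 now bears the former H1 and a formal positive charge, and C1 bears a single hydrogen and a formal negative charge, on adjacent ring atoms of one overall neutral molecule.

On geometries from B3LYP-D3(BJ)/def2-SVP throughout: electronic energies in the gas phase, with barriers from the minimum at the reactant end of the path. 69.9 kcal/mol at B3LYP/def2-SVP, 69.5 kcal/mol at B3LYP-D3(BJ)/def2-SVP: this step's barrier moves by -0.4 kcal/mol between the two. Of its class 223 steps are computed alike: for them that move has a median of -0.2 kcal/mol, and eight of ten lie between -0.6 kcal/mol and +0.2 kcal/mol: this step lies inside that span. In the median the class hardly moves, by -0.2 kcal/mol: what matters is the allowance; for a next step of this class computed alike, add the class's median to its barrier at B3LYP/def2-SVP and allow 0.4 kcal/mol either way for the barrier at B3LYP-D3(BJ)/def2-SVP: it held in eight of ten or more of these steps. Left as it stands, this step's 69.9 kcal/mol at B3LYP/def2-SVP lies 0.4 kcal/mol from its barrier at B3LYP-D3(BJ)/def2-SVP; with the median added the sum reads 69.7 kcal/mol and misses by 0.2 kcal/mol: within the allowance. This step belongs to the 223 steps counted.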